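Which bonds have to be made and which broken in `COC[C:9]#[N+:5][CH-:4]/[C:6](C)=[N:3]/C>>COC[c:9]1[n:3](C)[c:6](C)[cH:4][n:5]1`, and what are the molecules on each side?

As drawn, from left to right, this step is a ring closure of a C-imidoyl nitrile ylide to an imidazole.

The bond to make is C9-N3, which closes the ring; as drawn, no bond has to break. Take the left side. The reactant is an open chain with formal charges on neighbouring atoms: N5 carries the plus charge, and C4, which bears one hydrogen, carries the minus charge. C9 is joined to N5 by a triple bond and carries a methoxymethyl group. C4 is linked to C6, which bears a methyl group and is double-bonded to N3, and N3 carries a methyl group of its own.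

The right side is a neutral imidazole with a ring of five atoms. The ring atoms in order are C9, N3, C6, C4 and N5, with N5 bonded back to C9. In the drawing with localised bonds, C6-N3 drops to a single bond, C4-C6 rises to a double bond and C9-N5 drops to a double bond. The formal charges on N5 and C4 are gone. N3 has three bonds in the product: to C9, to C6 and to its methyl carbon.

By reaction energy is meant the difference between the reactant and the product, each at its lowest located minimum; the two levels differ in how the energy is computed, not in the structures: the geometries are those of B3LYP-D3(BJ)/def2-SVP; all energies are electronic energies in the gas phase.

This step's reaction energy reads -65.7 kcal/mol at M06-2X/def2-TZVP and -66.9 kcal/mol at ωB97M-V/def2-TZVP: the reaction energy shifts by -1.2 kcal/mol.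

Among the 43 steps counted for this class, the median shift is -1.8 kcal/mol, with eight of ten between -2.5 kcal/mol and -1.3 kcal/mol; this step is among those counted and lies over that span.

As to a further step of the class, its reaction energy at M06-2X/def2-TZVP less 1.8 kcal/mol stands for the one at ωB97M-V/def2-TZVP, give or take 0.7 kcal/mol (how far that span reaches from its median); the margin is on the shift between the two levels alone, not on how accurate either level is.

This step by the rule: -65.7 kcal/mol less 1.8 kcal/mol comes to -67.5 kcal/mol; the calculation at ωB97M-V/def2-TZVP has -66.9 kcal/mol, a gap of 0.6 kcal/mol, inside the margin; since the margin is the span's longer side, a step beyond the end nearer the median can still lie inside it.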